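How high is the barrier of the step in front of you? Here it is, drawn with labels on the reacting atoms: `C(N(C(COC(c1c(cc(cc1)O)O)=O)=O)c1[c:3]c(C(C)C)ccc1C)[CH:5]=[CH2:4]>>Cc1c2[c:3]([C@@H:5](CN2C(COC(c2ccc(cc2O)O)=O)=O)[CH2:4])c(C(C)C)cc1`. The drawing shows an attack of an aryl radical on an allyl group that makes a five-membered ring.

Read the left side carefully. What is C3? It is the aryl carbon with the open valence, and it bears no hydrogen. One ring neighbour carries the isopropyl group, and the other carries the nitrogen. That nitrogen also holds the allyl group and a carbonyl group whose chain runs on to an ester. In the allyl group, C5 is the inner alkene carbon and C4 the terminal one. What sits next to C5? The methylene group attached to the nitrogen.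

Now, which bonds change? C5-C3 forms, and no bond has to break. C4-C5 falls to a single bond, and in the product C4 is a methylene group with the open valence. The product holds a new five-membered ring containing the nitrogen.

How close are the two reacting carbons at the saddle point, and how has the alkene bond changed there? The saddle point has C5-C3 at 2.33 Å in the transition structure, beside a C4-C5 distance of 1.34 Å at the transition state. For comparison, the reactant has C4-C5 of length 1.32 Å in the path's first minimum. The product has C5-C3 of length 1.53 Å at the product end of the path, beside a C4-C5 separation of 1.48 Å at the product end.

Now you are ready for the energies: gas-phase electronic energy is meant, measured from the starting minimum. Both energies and geometries rest on the neural network potential OrbMol v2.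

So, back to our question: how high is it? The computation returns a barrier that comes to 2.9 kcal/mol. And where does the step finish? You arrive at a reaction energy of -32.9 kcal/mol between the two end minima. The path started from a single starting conformer. The potential mimics ωB97M-V/def2-TZVPD.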